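What could the forecaster see? The drawn reaction, `[H]/[N:6]=[CH:9]/C[O:5][C:2](C)(C)[CH3:3]>>C[C:2](C)=[CH2:3].C1[O:5][CH:9]1[NH2:6]`, with the list of bonds that change, the level and the medium. What it could not see was any number of the calculation.

The drawing settles a good deal. O5 links C2, the central carbon of a tert-butyl group, to a methylene carbon, and that methylene carbon carries C9, the carbon of the imine. On the right stand isobutene and a three-membered ring of O5, C9 and the former methylene carbon, with an amino group on C9. H3 moves from C3 to N6: C3-H3 breaks and N6-H3 forms. C2-O5 breaks, and C9-O5 closes the three-membered ring. C2-C3 rises to a double bond, and C9-N6 drops to a single bond. Those six atoms, H3, C3, C2, O5, C9 and N6, form the ring of the transition state.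

From these structures the forecaster reasoned that a methyl carbon-hydrogen bond would be a poor hydrogen donor. The forecaster argued that the oxygen would reach the imine carbon only along a badly bent approach. The forecaster thought that the closing small ring would already be a burden at the saddle point. Some relief should come from the tertiary carbon C2, and the imine nitrogen should be a reasonable proton acceptor. The forecaster reasoned that the products would lie well above the reactant, so the transition state should be product-like. The forecaster concluded that the saddle point would be late, with C3-H3 considerably stretched and C9-O5 already fairly short. The forecaster guessed a figure for the barrier and a length for each of those two bonds.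

What has to be known first is the height of the climb, and for that the terms of the count. Unless something else is named, an energy here is an electronic energy at ωB97M-V/def2-TZVP on geometries from B3LYP-D3(BJ)/def2-SVP in the gas phase, and a barrier is counted from the minimum at the reactant end of the path. How much does the figure depend on the method? The barrier in electronic energy above the minimum at the reactant end of the path in the gas phase, always with the saddle point and the minima on both sides as optimised at B3LYP-D3(BJ)/def2-SVP, comes to 61.1 kcal/mol at B3LYP-D3(BJ)/def2-SVP, 70.8 kcal/mol at M06-2X/def2-TZVP and 68.7 kcal/mol at ωB97M-V/def2-TZVP. The blind forecast of 56.0 kcal/mol for the barrier in electronic energy above the minimum at the reactant end of the path at ωB97M-V/def2-TZVP//B3LYP-D3(BJ)/def2-SVP in the gas phase lies 12.7 kcal/mol under the calculated value. What does the whole step cost from end to end? Computed, it comes to a 22.2 kcal/mol reaction energy in electronic energy between the minima at the two ends of the path at ωB97M-V/def2-TZVP//B3LYP-D3(BJ)/def2-SVP in the gas phase.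

Is the saddle a genuine one? The optimised structure has a single imaginary frequency of 1066i cm-1. What moves in that mode? Of the stretching of the four forming and breaking bonds in the imaginary mode, C3-H3 makes up 56%, and of the stretching of the four forming and breaking bonds in the imaginary mode, N6-H3 makes up 42%. And the bonds at O5? Of the stretching of the four forming and breaking bonds in the imaginary mode, C2-O5 makes up 2%, and of the stretching of the four forming and breaking bonds in the imaginary mode, C9-O5 makes up 1%.

Then the distances, one bond at a time. For the carbon that gives up its hydrogen, the calculation has C3-H3 at 1.10 Å at the reactant end of the path, then C3-H3 at 1.52 Å at the transition state. The forecast of 1.40 Å for C3-H3 is 0.12 Å shorter than the calculated value. For the arrival of that hydrogen the structures give N6-H3 at 1.20 Å, then N6-H3 at 1.02 Å at the product end of the path. The tertiary carbon's link to the oxygen stands at C2-O5 at 1.44 Å at the reactant end of the path, then C2-O5 at 2.08 Å at the transition state. What of the ring closure? It ends with C9-O5 at 1.45 Å at the product end of the path and passes through C9-O5 at 2.17 Å at the transition state. The forecast of 1.90 Å for C9-O5 is 0.27 Å shorter than the calculated value.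

Distances are one measure, and the next question needs another. By bond order is meant the Wiberg bond order in the IAO basis, by charge the IAO charge, at B3LYP-D3(BJ)/def2-SVP. What do the four bonds at the hydrogen and the oxygen carry at the saddle? The bond order of C3-H3 at the transition state, 0.32, and that of C2-O5, 0.32, are about the same, and the bond order of N6-H3 at the transition state, 0.55, is larger than that of C9-O5, 0.22. The two remaining bonds of the ring show C2-C3 with a bond order of 1.41 at the transition state and C9-N6 with a bond order of 1.71. Where does the charge go? At the oxygen the calculation has -0.41 e on O5 at the reactant end of the path, then -0.59 e on O5 at the transition state. At the migrating hydrogen the same comparison gives 0.13 e on H3 at the reactant end of the path, then 0.25 e on H3 at the transition state.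

How far has each of the four forming and breaking bonds come? C3-H3 has made 68% of its change in bond order, and N6-H3 has made 62% of its change in bond order. C2-O5 has made 66% of its change in bond order, and C9-O5 has made 22% of its change in bond order. Do the bonds change in stages, and which of them move as a pair? Along the path the bonds change in one stage, and along the path C3-H3 and N6-H3 change together. Along the path C9-O5 lags behind C3-H3, and along the path C9-O5 lags behind C2-O5. One figure remains for the saddle as a whole: the four forming and breaking bonds have made 54% of their change in bond order on average at the transition state. The blind forecast that the transition state would be late does not hold: the saddle point is central.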